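Let us put the two reactions on the board side by side. Both start from `Fc1ccccc1[C:9]#[N+:5][S-:1]`, with a fluorinated benzene ring on C9 and the chain running on through N5 to S1. Its partner is a terminal alkyne, `[CH:4]#[C:6]c1cccs1` in one reaction and `[CH:4]#[C:6]COC` in the other. C4 carries a hydrogen in both, and C6 carries the group we vary. C9-C4 and S1-C6 are the two new bonds. The varied group therefore stands directly on a reacting atom: the 2-thienyl ring is joined to C6 through a ring carbon, the methoxymethyl group through a saturated methylene carbon.

The forecaster reasoned that the 2-thienyl ring would conjugate with the triple bond and make the alkyne a better acceptor toward S1. It argued that the ring would also spread out any charge or radical character left on the alkyne carbons. The forecaster thought the saturated methoxymethyl group would offer no such conjugation. The forecaster expected the 2-thienyl member to have the lower barrier, and it reasoned that the conjugation would be worth a definite gap.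

Barriers are counted from the separated molecules; unless something else is named they are given in electronic energy, in the gas phase, at ωB97M-V/def2-TZVP//B3LYP-D3(BJ)/def2-SVP. The blind forecast that the 2-thienyl member would have the lower barrier does not hold: the barrier in electronic energy above the separated molecules at ωB97M-V/def2-TZVP//B3LYP-D3(BJ)/def2-SVP in the gas phase for the 2-thienyl member, 11.6 kcal/mol, is higher than that for the methoxymethyl member, 9.1 kcal/mol. On the size of the gap, the blind forecast of 2.5 kcal/mol for the gap by which the 2-thienyl member would lie below the other, both barriers taken in electronic energy above the separated molecules at ωB97M-V/def2-TZVP//B3LYP-D3(BJ)/def2-SVP in the gas phase, came out 5.0 kcal/mol too large. In the calculation, the barrier in electronic energy above the separated molecules at ωB97M-V/def2-TZVP//B3LYP-D3(BJ)/def2-SVP in the gas phase of the 2-thienyl member lies 2.5 kcal/mol above that of the methoxymethyl member.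

Now we look at the transition states, one bond at a time. The varied group sits on C6, and the bond to ask about next is S1-C6. S1-C6 at the transition state of the 2-thienyl member, 2.87 Å, is longer than that bond at the transition state of the methoxymethyl member, 2.78 Å. The partner bond is C9-C4, and for that one we also want to speak of bond orders. The bond orders are of Wiberg's kind, in the IAO basis, at B3LYP-D3(BJ)/def2-SVP. With that on the board, the two members are about the same in the C9-C4 distance, the mean share of their change in bond order that the two forming bonds have made and the synchronicity, all at the transition state. Along the path, the transition state is early in both members.

We carry both paths on to the two products, `Fc1ccccc1-c1cc(-c2cccs2)sn1` and `COCc1cc(-c2ccccc2F)ns1`. For the overall step, the reaction energy in electronic energy between the separate, relaxed molecules of the two sides at ωB97M-V/def2-TZVP//B3LYP-D3(BJ)/def2-SVP in the gas phase for the methoxymethyl member, -88.9 kcal/mol, is lower than that for the 2-thienyl member, -87.6 kcal/mol. We add a second pair of barriers to the board: the barrier in electronic energy above the separated molecules at B3LYP-D3(BJ)/def2-SVP in the gas phase for the 2-thienyl member, 7.1 kcal/mol, is higher than that for the methoxymethyl member, 5.5 kcal/mol.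

Does the barrier go along with the S1-C6 distance at the transition state here?

In this pair the lower barrier in electronic energy above the separated molecules at ωB97M-V/def2-TZVP//B3LYP-D3(BJ)/def2-SVP in the gas phase goes with the shorter S1-C6 distance at the transition state.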